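`C[N+:7](=[CH2:3])[CH2-:8].CN(C)[CH:5]=[CH2:1]`

Nitrogen N7 of `[CH2:3]=[N+:7]([CH2-:8])C` carries a methyl group and a formal positive charge. It links two methylene ends: C3 through a double bond as drawn, and C8, which bears the formal negative charge. In `[CH2:1]=[CH:5]N(C)C` a dimethylamino group sits on C5, and C1 is the unsubstituted methylene end of the double bond. Two bonds form, C3-C1 and C8-C5, while C3-N7 and C1-C5 drop to single bonds. The reacting atoms form a ring of five atoms at the exo transition state.

From the structures one would expect this azomethine ylide to be a very reactive, high-lying donor that needs slight distortion to react. The forecaster reasoned that the amino group would make the alkene a donor as well. Both partners would then want to give electrons, and the orbital match should be poor. The forecaster concluded that the barrier would stand noticeably above that for an electron-poor alkene, though the reactivity of the ylide should temper it. For the overall energy, the forecaster reasoned that two pi bonds would give way to two single bonds and that the charge-separated ylide would be consumed. The amino group should change little, and the new ring should cost nothing, so the step was expected to be very exothermic.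

For the energies that follow, barriers are counted from the separated molecules; unless something else is named they are given in electronic energy, in the gas phase, at ωB97M-V/def2-TZVP//B3LYP-D3(BJ)/def2-SVP. The calculation gives this step a barrier of 4.5 kcal/mol in electronic energy above the separated molecules at ωB97M-V/def2-TZVP//B3LYP-D3(BJ)/def2-SVP in the gas phase. The blind forecast of 12.0 kcal/mol for the barrier in electronic energy above the separated molecules at ωB97M-V/def2-TZVP//B3LYP-D3(BJ)/def2-SVP in the gas phase came out 7.5 kcal/mol too high. The balance between the two sides comes to a reaction energy of -67.7 kcal/mol in electronic energy between the separate, relaxed molecules of the two sides at ωB97M-V/def2-TZVP//B3LYP-D3(BJ)/def2-SVP in the gas phase. The blind forecast of -56.0 kcal/mol for the reaction energy in electronic energy between the separate, relaxed molecules of the two sides at ωB97M-V/def2-TZVP//B3LYP-D3(BJ)/def2-SVP in the gas phase came out 11.7 kcal/mol too high.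

The two partners also form a complex, and that minimum offers a second zero, from which the same saddle point stands at a barrier of 9.6 kcal/mol in electronic energy above the complex of the two partners at ωB97M-V/def2-TZVP//B3LYP-D3(BJ)/def2-SVP in the gas phase. Counted from the complex of the two partners the barrier in electronic energy at B3LYP-D3(BJ)/def2-SVP in the gas phase is 7.6 kcal/mol higher than counted from the separated molecules. Keep basis-set superposition in mind: with a double-zeta basis, partners that sit close use each other's basis functions, so the complex and the saddle point both come out a few kcal/mol too low relative to the separated molecules.

A further choice lies in the method applied to the structures. With the saddle point and the minima on both sides kept as optimised at B3LYP-D3(BJ)/def2-SVP, the barrier in electronic energy above the separated molecules in the gas phase comes to 1.0 kcal/mol at B3LYP-D3(BJ)/def2-SVP, 2.5 kcal/mol at PBE0-D3(BJ)/def2-TZVP, 2.5 kcal/mol at ωB97X-D/def2-SVP and 4.5 kcal/mol at ωB97M-V/def2-TZVP. Set against B3LYP-D3(BJ)/def2-SVP, PBE0-D3(BJ)/def2-TZVP//B3LYP-D3(BJ)/def2-SVP raises the barrier, counted from the separated molecules, by 1.5 kcal/mol, both in electronic energy in the gas phase. Set against B3LYP-D3(BJ)/def2-SVP, ωB97X-D/def2-SVP//B3LYP-D3(BJ)/def2-SVP raises the barrier, counted from the separated molecules, by 1.5 kcal/mol, both in electronic energy in the gas phase.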